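In `FC(F)(F)[C:3](=[S:2])[O:7][c:5]1ccccc1>>FC(F)(F)[C:3]([S:2][c:5]1ccccc1)=[O:7]`, the bond to be made is C5-S2 and the bond to be broken is C5-O7. As drawn, from left to right, this step is a 1,3 shift of an aryl group from oxygen to sulfur in O-aryl thiono compounds. The left side is `FC(F)(F)[C:3](=[S:2])[O:7][c:5]1ccccc1`, a thiono ester of trifluoroacetic acid. Its sulfur S2 is terminal, with C3 as its one partner, and its oxygen O7 bridges C3 and the phenyl ring. The right side is `[O:7]=[C:3]([S:2][c:5]1ccccc1)C(F)(F)F`, the thiol ester of the same acid and an isomer of the reactant. There the roles are exchanged: O7 is the terminal atom on C3, and S2 bridges C3 and the ring. C5 is the ring carbon that passes from O7 to S2; beyond that heteroatom it is bonded to two ring carbons, and it bears no hydrogen. The ring has no other substituent. Between C3 and the two heteroatoms, C3-S2 drops to a single bond, and O7-C3 rises to a double bond. C3 is a thiocarbonyl carbon in the reactant and a carbonyl carbon in the product. Beyond S2 and O7, it bears the trifluoromethyl group, whose carbon carries three fluorine atoms. Each reaction energy is taken between the reactant and the product, each at its lowest located minimum; the geometries come from B3LYP-D3(BJ)/def2-SVP and stay the same at both levels; the comparison is of electronic energies in the gas phase. For this step the calculation gives a reaction energy of -10.1 kcal/mol at B3LYP-D3(BJ)/def2-SVP and of -11.5 kcal/mol at ωB97M-V/def2-TZVP: the reaction energy shifts by -1.4 kcal/mol. Over 253 counted steps of this class, shifts run from -1.9 kcal/mol to -1.0 kcal/mol in eight cases of ten, with a median of -1.4 kcal/mol; among those counted, this step lies inside that span. As to a further step of the class, its reaction energy at B3LYP-D3(BJ)/def2-SVP less 1.4 kcal/mol stands for the one at ωB97M-V/def2-TZVP, give or take 0.5 kcal/mol, as far as that span reaches from the median; it is the shift's spread that the margin measures: how near either level comes to the true value is another matter. On this step -10.1 kcal/mol less 1.4 kcal/mol gives -11.5 kcal/mol, which is the value computed at ωB97M-V/def2-TZVP to the tenth; taken over unchanged, the value at B3LYP-D3(BJ)/def2-SVP would lie 1.4 kcal/mol from the one at ωB97M-V/def2-TZVP.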